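The ethyl member: `CC(=O)/[CH:2]=[N+:4](/C)[O-:3].CC[C:8]#[CH:9]>>CC[C:8]1=[CH:9][O:3][N:4](C)[C@@H:2]1C(C)=O`. The methoxy member: `CC(=O)/[CH:2]=[N+:4](/C)[O-:3].CO[C:8]#[CH:9]>>CO[C:8]1=[CH:9][O:3][N:4](C)[C@@H:2]1C(C)=O`. One class holds both reactions shown: taken from left to right as drawn, either one is a 1,3-dipolar cycloaddition of a nitrone to an alkyne.

Same in both: the left-hand side holds one nitrone, with C2 double-bonded to N4, an acetyl group and a hydrogen on C2, a methyl group on N4, and O3 on N4. O3 carries the negative formal charge and N4 the positive one. The other molecule on that side is a terminal alkyne in both, C8 triple-bonded to C9, with the hydrogen on C9. On the right-hand side of each reaction stands a single molecule, with a ring of five atoms running C2, C8, C9, O3, N4. Two bonds form: C2-C8 and O3-C9. C2-N4 drops to a single bond. The triple bond C8-C9 is gone, with a double bond left between those atoms. The formal charges on N4 and O3 are gone too. Now the one change between members: the group on C8. The ethyl member has an ethyl group there, attached through its methylene carbon; the methoxy member has a methoxy group, attached through its oxygen. On both sides of each reaction that group sits right on C8, an atom whose bonds change. On the right-hand side, C8 is the ring atom between C2 and C9.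

Reactants and products keep the structures optimised at B3LYP-D3(BJ)/def2-SVP, at whichever level their energy is computed; which member has the lower, that is the more negative, reaction energy is said only for differences above 1.0 kcal/mol; one definition serves both members: right-hand side less left-hand side, taken between the separate, relaxed molecules of the two sides; what is compared throughout is the electronic reaction energy in the gas phase. At B3LYP-D3(BJ)/def2-SVP the ethyl member shows a reaction energy of -46.7 kcal/mol, the methoxy member one of -49.7 kcal/mol; the methoxy member's reaction energy is the lower of the two, by 3.0 kcal/mol. At ωB97M-V/def2-TZVP, -48.7 kcal/mol is computed as the reaction energy of the ethyl member, -52.9 kcal/mol as that of the methoxy member; the difference comes to 4.2 kcal/mol, and the lower value belongs to the methoxy member. The difference, the methoxy member's reaction energy less the ethyl member's, is itself a reaction energy: that of a formal exchange, the methoxy member's reaction run forwards and the ethyl member's run backwards. On going from B3LYP-D3(BJ)/def2-SVP to ωB97M-V/def2-TZVP the reaction energy of the ethyl member shifts by -2.0 kcal/mol, the one of the methoxy member by -3.2 kcal/mol; that takes the difference from -3.0 kcal/mol to -4.2 kcal/mol: a change of 1.2 kcal/mol. In this class, where 474 pairs of 451 reactions are counted, the median sizes are 1.0 kcal/mol for the shift of a reaction energy and 0.7 kcal/mol for the change of a difference; in eight pairs out of ten the change stays at 1.9 kcal/mol or less; a lower member can be named at B3LYP-D3(BJ)/def2-SVP in 310 pairs: at ωB97M-V/def2-TZVP the same member is lower in 280, the other in 1, and the call is too close in 29; this pair was itself counted for the class. Looking ahead to the next pair of this class, take the difference as it stands at B3LYP-D3(BJ)/def2-SVP and use that value at ωB97M-V/def2-TZVP: eight pairs out of ten stay within 1.9 kcal/mol; of the 310 ranked pairs the ranking survives in 280; one reaction energy alone shifts by 1.0 kcal/mol in the median, more than the 0.7 kcal/mol of a difference but short of double; what is measured is the change of level, not the error of either level. For this pair the rule is off by 1.2 kcal/mol, a miss within the 1.9 kcal/mol that covers eight pairs in ten; and the methoxy member keeps the lower reaction energy from B3LYP-D3(BJ)/def2-SVP to ωB97M-V/def2-TZVP.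

How often such an estimate holds was counted on some computed cases of the class; for further cases it may hold less often.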